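The bonds to be made and broken are named by the atom labels of the reaction as drawn: `C[N+:7](=[CH2:8])[N-:5]C(=O)C(F)(F)F.COB(OC)[C:4]#[CH:1]>>COB(OC)[C:4]1=[CH:1][N:5](C(=O)C(F)(F)F)[N:7](C)[CH2:8]1`. The step drawn here, read from left to right, is a 1,3-dipolar cycloaddition of an azomethine imine to an alkyne. Two bonds are new on the product side, C8-C4 and N5-C1, and the drawing marks no bond as broken outright. C8-N7 is a double bond on the left side and drops to a single bond in the product. C4-C1 is a triple bond on the left side and stands as a double bond in the product. Two molecules make up the left side. The azomethine imine is an open chain, neutral overall, in which two adjacent nitrogen atoms bear opposite formal charges: N7 is positive and N5 negative. N7 carries a methyl group, and its double bond runs to C8, a methylene end. N5 carries a trifluoroacetyl group. The alkyne is terminal: C1 carries one hydrogen, and C4 carries a boron atom that bears two methoxy groups. The right side is one neutral molecule with no formal charges, built on a five-membered ring that contains C4, C1, N5, N7 and C8. In that ring the new bond C8-C4 joins the methylene end to the boron-bearing carbon, and the new bond N5-C1 joins the acylated nitrogen to the hydrogen-bearing carbon. A single level serves throughout, B3LYP-D3(BJ)/def2-SVP in the gas phase, for geometries and harmonic frequencies too; the two reaction energies told here are taken between the separate, relaxed molecules of the two sides, as the product side's energy less the reactant side's; in this class two molecules become one; each species counts as an ideal gas at 1 atm, 298.15 K. The correction of this step is +18.7 kcal/mol: its reaction energy is -58.7 kcal/mol in electronic energy and -40.0 kcal/mol in free energy. +15.4 kcal/mol is the entropy term by itself: two freely moving molecules have become one, which trades translation and rotation for vibration; the remaining +3.3 kcal/mol of the correction comes from zero-point energy and thermal enthalpy. Taking every class together, over 22,021 computed steps in which two molecules become one, none larger than 28 non-hydrogen atoms, the median correction is +18.1 kcal/mol, four in five from +16.1 kcal/mol to +19.7 kcal/mol; where no class is known, add 18.1 kcal/mol to the electronic reaction energy and keep a margin of 2.0 kcal/mol. The margin is too narrow for some kinds of joining, though, whose correction is only about 15 kcal/mol. In this one class 137 steps are counted: median correction +18.1 kcal/mol, four fifths of them between +16.6 kcal/mol and +19.4 kcal/mol; the step told here stands inside that range. With the class known, add 18.1 kcal/mol to a further step's electronic reaction energy to get the one in free energy, with a margin of 1.5 kcal/mol, as far as that range reaches from the median; such a margin covers the correction alone and says nothing of how accurate either reaction energy is. On this step, by the count of molecules alone, -58.7 kcal/mol plus 18.1 kcal/mol gives -40.6 kcal/mol, 0.6 kcal/mol from the computed -40.0 kcal/mol: inside the count's margin of 2.0 kcal/mol. The class's rule, worked likewise: -58.7 kcal/mol plus 18.1 kcal/mol gives -40.6 kcal/mol, 0.6 kcal/mol from the computed -40.0 kcal/mol, inside the class's margin of 1.5 kcal/mol; here the two rules come equally near. On the same geometries the more reliable ωB97M-V/def2-TZVP gives this step an electronic reaction energy of -55.7 kcal/mol.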